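Which bonds have to be made and which broken to get from left to right in `FC(F)(F)c1cccc(C[S:3][O:8][CH2:7][C:5]#[CH:2])c1>>FC(F)(F)c1cccc(C[S@@:3]([CH:2]=[C:5]=[CH2:7])=[O:8])c1`?

The bond to make is C2-S3, and the bond to break is C7-O8. As drawn, from left to right, this step is a [2,3]-sigmatropic rearrangement of a propargylic sulfenate to an allenyl sulfoxide. Start with the left side, `[CH:2]#[C:5][CH2:7][O:8][S:3]Cc1cccc(C(F)(F)F)c1`. A benzene ring carries two substituents in a meta relation: the trifluoromethyl group and a methylene group. That benzylic methylene is bonded to S3, and S3 has one further neighbour, O8, through a single bond. O8 is in turn singly bonded to C7, a methylene carbon with two hydrogens. C7 is singly bonded to C5, and C5 is joined to C2 by a triple bond. C2 is the terminal alkyne carbon and bears one hydrogen, while C5 bears none. The reacting atoms therefore make a chain that runs S3, O8, C7, C5, C2, and its two ends, S3 and C2, are unbonded as drawn. At the saddle point these reacting atoms form a ring of five atoms.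

Now the right side, `[CH2:7]=[C:5]=[CH:2][S@@:3](=[O:8])Cc1cccc(C(F)(F)F)c1`. C2-S3 is the new bond, and C7-O8 is lost. The carbons C2, C5 and C7 now make up an allene: C5-C7 rises to a double bond, and C2-C5 is drawn as a double bond in place of the triple bond. C2 keeps its one hydrogen, and C7 keeps its two as a methylene end. O8-S3 rises to a double bond, and O8 has S3 as its sole neighbour. S3 bears O8, C2 and the benzylic methylene, and it is drawn as a stereocentre with a defined configuration. The benzene ring, the trifluoromethyl group and the benzylic methylene stand unchanged on both sides.

In this class one molecule passes through the saddle point; level, geometries and harmonic frequencies: B3LYP-D3(BJ)/def2-SVP, gas phase; both barriers count from the reactant at its lowest located minimum. Vibrations keep half a quantum each even at absolute zero: the zero-point energy; its change on the way to the saddle point goes into the barrier. This reaction's barrier: 22.0 kcal/mol in electronic energy, 20.5 kcal/mol with zero-point energy; the correction is -1.5 kcal/mol. In the 66 reactions counted for this class the median correction is -1.5 kcal/mol, four in five from -1.8 kcal/mol to -1.3 kcal/mol. What to try on a further reaction of the class: take off 1.5 kcal/mol, allow a margin of 0.3 kcal/mol; at least four cases in five stayed inside that. Here: 20.5 kcal/mol with the median correction, 20.5 kcal/mol by the calculation: 0.0 kcal/mol apart, inside the margin.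

How often such an estimate holds was counted on some computed cases of the class; for further cases it may hold less often.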